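What does the saddle point of this step look like, and how high is it?

Let us take it slowly. Begin with what the forecaster could see: the structures, the bonds that change, the level, the medium and what was asked. It could see no number of the calculation, and every energy, length and bond order lay hidden from it. The step it looked at is this one: `CC(=O)O[C:6]1=[C:5](Cl)[C:4](=O)[C:9](=[O:7])[N:3]1C>>CC(=O)O/[C:6]([C:5](Cl)=[C:4]=O)=[N:3]\C.[C-:9]#[O+:7]`. The step drawn here, read from left to right, is a loss of carbon monoxide from a pyrrole-2,3-dione to an imidoylketene.

Read the left side atom by atom. A five-membered ring runs through N3, C6, C5, C4 and C9. N3 carries a methyl group, C6 the ester group and C5 a chlorine. C4 and C9 each carry a carbonyl oxygen, and the one on C9 is O7. C9 sits between N3 and C4. On the right side, N3-C9 and C9-C4 break, and C9 leaves with O7 as carbon monoxide. What remains is an open chain. C9-O7 rises to a triple bond, N3-C6 rises to a double bond, C5-C6 drops to a single bond, and C4-C5 rises to a double bond, which gives the ketene end of the chain.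

Now the forecast, told as it ran. The forecaster reasoned that C9-C4 joins two carbonyl carbons weakened by the mutual withdrawal of their oxygens. It expected that link to stretch a good deal at the saddle point. The forecaster argued that N3-C9 is an amide bond with lone-pair donation from nitrogen into the carbonyl. That bond should stretch only moderately. The forecaster reasoned that the ring must twist to let the carbon monoxide depart, and that breaking two bonds in concert would cost enthalpy. The forecaster thought that the chlorine and the ester group would lower the barrier somewhat. The forecaster concluded that the transition state would be asymmetric but central. It also guessed a figure for the barrier and a length for each breaking bond.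

Take the nitrogen side of C9 now. The optimised structures give N3-C9 at 1.40 Å at the reactant end of the path and N3-C9 at 2.20 Å at the transition state. The forecast of 1.72 Å for N3-C9 was 0.48 Å too short.

On the carbon side, the same structures give C9-C4 at 1.58 Å at the reactant end of the path and C9-C4 at 2.25 Å at the transition state. The forecast of 2.15 Å for C9-C4 was 0.10 Å too short, which counts as a hit.

Lengths alone leave open how much of each bond has gone, and for that we turn to bond orders. The bond orders are of Wiberg's kind, in the IAO basis and the charges are IAO charges, at B3LYP-D3(BJ)/def2-SVP. The bond order of N3-C9 at the transition state, 0.24, and that of C9-C4, 0.24, are about the same. Around the ring, the calculation has N3-C6 with a bond order of 1.74 at the transition state, C4-C5 with a bond order of 1.48 and C5-C6 with a bond order of 1.10. The departing pair of atoms shows C9-O7 with a bond order of 2.38.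

The charges come next, atom by atom. The leaving carbon shows 0.38 e on C9 at the reactant end of the path and 0.21 e on C9 at the transition state. Its nitrogen neighbour shows -0.17 e on N3 at the reactant end of the path and -0.25 e on N3 at the transition state. Its carbon neighbour shows 0.30 e on C4 at the reactant end of the path and 0.42 e on C4 at the transition state.

Where on the path does this saddle point stand? Along the path the bonds change in one stage. N3-C9 has made 80% of its change in bond order at the transition state, and C9-C4 has made 72% of its change in bond order. The two breaking bonds have made 76% of their change in bond order on average. The blind forecast that the transition state would be central does not hold: the transition state is late.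

That leaves the climb itself. Here the level is ωB97M-V/def2-TZVP//B3LYP-D3(BJ)/def2-SVP in the gas phase, energies are told in free energy (low modes after Grimme, 1 atm) and a barrier is measured from the reactant at its lowest located minimum, save where something else is named. The step as a whole comes to a reaction energy of 13.6 kcal/mol between the separate, relaxed molecules of the two sides, in free energy (low modes after Grimme, 1 atm) at ωB97M-V/def2-TZVP//B3LYP-D3(BJ)/def2-SVP in the gas phase. With the saddle point and the minima on both sides kept as optimised at B3LYP-D3(BJ)/def2-SVP, the barrier in free energy (low modes after Grimme, 1 atm) above the reactant at its lowest located minimum in the gas phase comes to 39.2 kcal/mol at B3LYP-D3(BJ)/def2-SVP, 39.0 kcal/mol at M06-2X/6-31G(d), 37.3 kcal/mol at M06-2X/def2-TZVP, 40.7 kcal/mol at ωB97X-D/6-311+G(d,p) and 37.0 kcal/mol at ωB97M-V/def2-TZVP. The blind forecast of 33.0 kcal/mol for the barrier in free energy (low modes after Grimme, 1 atm) above the reactant at its lowest located minimum at ωB97M-V/def2-TZVP//B3LYP-D3(BJ)/def2-SVP in the gas phase was 4.0 kcal/mol too low.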